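Student: How high is the barrier when `[CH2:9]=[CH:8][C:3](C)=[N+:4]=[C-:6]C` closes to the ring `CC1=CCC(C)=N1`, and how far apart are the two ends at the top?

Let us begin as a forecaster would, with nothing but the drawn structures. The forecaster saw a chain of five atoms that should close on itself. As drawn, C6 bears the negative formal charge and N4 the positive one, C3 carries a methyl group and the vinyl group C8 and C9, and C9 is an unsubstituted methylene end. The new bond C9-C6 forms, and a ring of five atoms results, in which neither formal charge remains. No bond breaks.

The forecaster reasoned that the closure should release a great deal of energy, because a strong single bond would replace a charge-separated arrangement and both charges would vanish. It reasoned that the approach of C9 to C6 should be unhindered, and that the chain would need little distortion to reach the cyclic shape. From the expected release of energy the forecaster inferred that the transition state would come soon along the path, and that the forming bond would still be long there. The forecaster concluded that the barrier should be low.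

Now to the calculation. On the course of the closure, the path has a single stage. At the top of the path the calculation gives C9-C6 at 2.44 Å at the transition state, while the finished ring has C9-C6 at 1.51 Å at the product end of the path. To say how much bonding there is across that gap we need a convention: the charges are IAO charges and the bond orders are of Wiberg's kind, in the IAO basis, at B3LYP-D3(BJ)/def2-SVP. The calculation then gives a bond order of 0.32 for C9-C6 at the transition state, and C9-C6 stands at 25% of its change in bond order. Within the chain it gives a bond order of 1.58 for C9-C8, a bond order of 1.32 for C3-C8 and a bond order of 1.36 for C3-N4. For the two ends that meet, the calculation gives a charge of -0.04 e on C6 at the reactant end of the path and a charge of -0.31 e on C9. At the saddle point it finds a charge of 0.04 e on C6 at the transition state and a charge of -0.33 e on C9.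

That brings us to your question about the height. Here too a convention is needed: energies are given in electronic energy at ωB97M-V/def2-TZVP//B3LYP-D3(BJ)/def2-SVP in the gas phase, unless something else is named, and a barrier is counted from the minimum at the reactant end of the path. For the climb the calculation gives a barrier of 9.0 kcal/mol in electronic energy above the minimum at the reactant end of the path at ωB97M-V/def2-TZVP//B3LYP-D3(BJ)/def2-SVP in the gas phase. For the whole closure it gives a reaction energy of -53.2 kcal/mol in electronic energy between the minima at the two ends of the path at ωB97M-V/def2-TZVP//B3LYP-D3(BJ)/def2-SVP in the gas phase.

Now we can go through the forecast item by item. On the position of the transition state: the blind forecast that the transition state would be early holds: the transition state is early. On the forming bond: the blind forecast of 2.25 Å for C9-C6 at the transition state came out 0.19 Å too short. On the barrier: the blind forecast of 12.0 kcal/mol for the barrier in electronic energy above the minimum at the reactant end of the path at ωB97M-V/def2-TZVP//B3LYP-D3(BJ)/def2-SVP in the gas phase came out 3.0 kcal/mol too high.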